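`C[CH2:4][C:6](N)(N)[C@H:9](C)[OH:1]`

A: C6 carries two amino groups and an ethyl group, bound through its methylene carbon C4. Its neighbour C9 carries a methyl group, a hydrogen and the hydroxyl oxygen O1. The step as drawn is `C[CH2:4][C:6](N)(N)[C@H:9](C)[OH:1]>>C[CH2:4][C@H:9](C)[C:6](N)(N)[OH:1]`.

B: What has to change between the two sides?

A: C6-C4 and C9-O1 break, and C9-C4 and C6-O1 form. The ethyl group moves from C6 to C9 and the hydroxyl group moves from C9 to C6. At the transition state the reacting atoms form a ring of four atoms.

B: What would one expect from those structures alone?

A: The forecaster reasoned that such an exchange would be costly because two bonds would have to weaken at once. It reasoned that the two amino groups on C6 would offset that penalty by spreading positive charge onto the nitrogen lone pairs. The forecaster argued that the hydroxyl oxygen would bridge between C9 and C6 more easily than an alkyl carbon. The forecaster expected C9-C4 to begin forming before C6-C4 had given way. The forecaster expected a central transition state because both carbons should change hybridisation in compensating ways. It pictured a path in two stages: oxygen motion with charge build-up, then alkyl transfer.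

B: Fine. On what footing do the numbers stand?

A: What follows is electronic energy at B3LYP-D3(BJ)/def2-SVP in the gas phase wherever nothing else is named, with each barrier counted from the minimum at the reactant end of the path. By bond order is meant the Wiberg bond order in the IAO basis.

B: Where does the transition state lie?

A: The transition state lies at 38% of the stretch of the path in which the bonds change. Start with the bonds on C9 and C6 together: 38% into the stretch of the path in which the bonds change, the electronic energy at B3LYP-D3(BJ)/def2-SVP in the gas phase stands at 90.8 kcal/mol above the minimum at the reactant end of the path; C9-C4 is 2.19 Å long (bond order 0.38), C6-O1 is 2.39 Å long (0.06), C6-C4 is 2.37 Å long (0.20), C9-O1 is 2.00 Å long (0.35).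

B: How high is the climb?

A: The calculation gives a barrier in electronic energy above the minimum at the reactant end of the path at ωB97M-V/def2-TZVP//B3LYP-D3(BJ)/def2-SVP in the gas phase that comes to 94.6 kcal/mol. The path's own profile has a barrier in electronic energy above the minimum at the reactant end of the path at B3LYP-D3(BJ)/def2-SVP in the gas phase that comes to 90.8 kcal/mol. The blind forecast of 36.0 kcal/mol for the barrier in electronic energy above the minimum at the reactant end of the path at B3LYP-D3(BJ)/def2-SVP in the gas phase was 54.8 kcal/mol too low. Regarding the place of the saddle point, the blind forecast that the transition state would be central holds: judged by how far the bond changes have come at the transition state, 47% on average (under 40% early, over 60% late), the transition state is central; the per cent of the stretch says where it lies on the way, which is another measure.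

B: Do the bonds change together or one after the other?

A: Along the path C9-O1 changes before C6-O1. In numbers, C9-O1 is half changed at 32% of the stretch of the path in which the bonds change, and C6-O1 is half changed at 72% of that stretch. The blind forecast that C9-C4 would change before C6-C4 along the path has the numbers leaning against it: at the transition state they put the breaking of C6-C4 ahead, though not by enough on every measure for a firm call. As to the shape of the path, the forecast that the path would run in two stages does not hold: the path has a single stage.

B: And what of C6-O1 further on?

A: Take C6-O1 beside the other three bonds: 99% into the stretch of the path in which the bonds change, the electronic energy at B3LYP-D3(BJ)/def2-SVP in the gas phase stands at 15.8 kcal/mol above the minimum at the reactant end of the path; C9-C4 is 1.55 Å long (bond order 0.99), C6-O1 is 1.71 Å long (0.71), C6-C4 is 2.60 Å long (0.00), C9-O1 is 2.42 Å long (0.01). At 99% of that stretch the path is not yet at its end: the energy there lies 15.7 kcal/mol above the minimum at the product end of the path. The step has a 0.1 kcal/mol reaction energy in electronic energy between the minima at the two ends of the path at B3LYP-D3(BJ)/def2-SVP in the gas phase.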